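`CO[C:3]1=[N:4][C@H:1](c2cccc(C#N)c2)[CH2:9]1`

Reading off the drawing: a methoxy group sits on C3, and a phenyl ring carrying a cyano group sits on C1, which also bears one hydrogen. The cyano group stands meta to the ring carbon joined to C1. C9, between C1 and C3, is an unsubstituted methylene with two hydrogens, and N4 carries no substituent.

The reactant is `CO[C:3]1=[N:4][C@H:1](c2cccc(C#N)c2)[CH2:9]1`. Its ring has four atoms, three carbons and one nitrogen, and holds one double bond. Going round it: C3 is double-bonded to N4, N4 is singly bonded to C1, C1 to C9, and C9 back to C3. C1 is the only stereocentre as drawn.

In this step, C9-C1 breaks, C9-C3 rises to a double bond, N4-C1 rises to a double bond, and C3-N4 drops to a single bond. No bond forms between atoms that were unconnected, and no hydrogen moves. The ring is gone, and what remains is an open chain.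

The product is `CO[C:3](/[N:4]=[CH:1]/c1cccc(C#N)c1)=[CH2:9]`. Its chain runs C9, C3, N4, C1. C9 is now a terminal methylene, still with its two hydrogens. The methoxy group stays on C3, which sits between C9 and N4. The cyanophenyl group and the hydrogen stay on C1, which now ends the chain and is doubly bonded to N4. The stereocentre at C1 is gone, and the double bond between N4 and C1 is drawn E. The cyano group stays meta on its phenyl ring, and neither it nor the methoxy group has a bond among those that change.

A card of this reaction's class is counted over 41 reactions that we have computed ourselves, each with a path that joins its two ends; each is, as drawn, a four-electron ring opening of a 1-azetine; all of them start from a 2-methoxy-1-azetine with a group at position 4. The level is ωB97M-V/def2-TZVP//B3LYP-D3(BJ)/def2-SVP in the gas phase, the energies are electronic, and a barrier counts from the minimum at the reactant end of the path. Eight of ten barriers of the card lie between 27.7 kcal/mol and 38.9 kcal/mol; the median is 34.8 kcal/mol. How far such an estimate carries, the members show: left out in turn and given the median of the others, they are missed by 2.9 kcal/mol on the mean; for 54% of them the estimate lies within two kcal/mol. This reaction's own estimate, made without it, is 34.8 kcal/mol. Calculated, the barrier is 34.7 kcal/mol. Against the card's middle eight tenths this barrier lies inside the span. The estimate is 0.1 kcal/mol too high; this miss is smaller than the card's mean error, 2.9 kcal/mol. At the saddle point, C9-C1 measures 2.12 Å to 2.17 Å in eight of ten of the card's reactions, 2.16 Å by the card's estimate and 2.17 Å in the calculation. The saddle point is central, judged by how far the bond changes have come.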